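Look at the ring in which the bonds change, and take the reaction as drawn: `CC(=O)[CH:6]=[N+:9]=[N-:4].C[C:2]#[C:3]Br>>CC(=O)[C@@H:6]1[N:9]=[N:4][C:2](C)=[C:3]1Br`. At the transition state, where the acetyl carbonyl group lies s-cis to the reacting C6-N9 double bond, the reacting atoms form a ring of five. Which atoms are they? From `CC(=O)[CH:6]=[N+:9]=[N-:4]` come three in a row: C6, N9 and N4. C6 carries the acetyl group and one hydrogen, N9 bears the formal plus charge, and N4, at the end of the chain, bears the formal minus charge. From `C[C:2]#[C:3]Br` come the other two: C2, which carries the methyl group, and C3, which carries the bromine.

What has to happen to join them? Each end of the three-atom chain meets one end of the triple bond. Which carbon goes to which end? The drawn product answers that: C6 meets C3 and N4 meets C2, so C6-C3 and N4-C2 are the two new bonds. The carbon with the acetyl group is now joined to the carbon with the bromine, and the terminal nitrogen to the carbon with the methyl group.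

What becomes of the old bonds? C6-N9 drops to a single bond. C3-C2, a triple bond as drawn in `C[C:2]#[C:3]Br`, is a double bond in `CC(=O)[C@@H:6]1[N:9]=[N:4][C:2](C)=[C:3]1Br`. N9-N4 is drawn as a double bond on both sides of the arrow. The product bears no formal charge, and as drawn it is a ring of five atoms, two nitrogens and three carbons. C6 is a stereocentre there, with hydrogen, the acetyl group, N9 and C3 as its four neighbours.

How high is the saddle point of this step?

Each number in a solvent rests on single points at the gas-phase geometries, in electronic energy at B3LYP-D3(BJ)/def2-SVP, and is set against the gas phase; the barrier is counted from the complex of the two partners; up to 0.5 kcal/mol counts as about the same. In the calculation, this step faces a barrier of 24.9 kcal/mol in the gas phase. With the conductor-like model, acetonitrile lowers the barrier by 0.1 kcal/mol; toluene leaves it unchanged to the tenth of a kcal/mol: both count as about the same as in the gas phase. With SMD, acetonitrile lowers the barrier by 1.0 kcal/mol; toluene lowers it by 0.7 kcal/mol. For acetonitrile SMD leaves the barrier 0.9 kcal/mol below the conductor-like model's, the larger of the two gaps between the models. By charge is meant the IAO charge. The labelled atoms are C6, N9 and N4 of the diazo chain and C2 and C3 of the triple bond, where C6-C3 and N4-C2 form, C6-N9 drops to a single bond, C3-C2 goes from triple to double as drawn, and N9-N4 stays drawn as a double bond. At the transition state the labelled atoms bear 0.22 e less charge, signs aside, than at the reactant end of the path. Of every 100 steps computed alike whose labelled atoms bear over 0.10 e less charge, signs aside, at the transition state, acetonitrile in the conductor-like model lowers the barrier in 31, leaves it about the same in 36 and raises it in 33: this step is one of the 36 with about the same barrier; in SMD acetonitrile lowers this step's barrier.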